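How much does the barrier of this step depend on the level of theory?

In `O=C(C(F)(F)F)[C:10]1=[CH:5][CH:4]=[CH:11][CH2:6][CH2:7]1.[CH:8]#[CH:9]>>O=C(C(F)(F)F)[c:10]1[cH:5][cH:4][cH:11][cH:6][cH:7]1.[CH2:8]=[CH2:9]`, the bonds H6-C8 and H7-C9 form, and the bonds H6-C6 and C7-H7 break. H6 is bonded to C6 and H7 to C7, and these two carbons are neighbours in the six-membered ring, which carries the trifluoroacetyl group on C10. C8 and C9 are the two carbons of the alkyne, and each of them takes one hydrogen: H6 goes to C8 and H7 goes to C9. The ring becomes the benzene ring of the product, and the triple bond C8-C9 becomes the double bond of ethene.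

As drawn, from left to right, this step is a transfer of two hydrogens from a cyclohexadiene to an alkyne, drawn as one step.

The saddle point and the minima on both sides were optimised at B3LYP-D3(BJ)/def2-SVP, and every other level in this answer is a single point on those geometries. The level is B3LYP-D3(BJ)/def2-SVP in the gas phase, the energies are given in electronic energy and a barrier is counted from the separated molecules, unless something else is named. How high is the barrier at the level of the geometry? How far does that number differ at each of the other levels? And what becomes of the reaction energy?

Start with the differences. For the same functional in a second basis set, with B3LYP-D3(BJ)/def2-SVP as the reference, B3LYP-D3(BJ)/def2-TZVP//B3LYP-D3(BJ)/def2-SVP gives a barrier, counted from the separated molecules, that is 4.0 kcal/mol higher, in electronic energy in the gas phase. A second functional comes with two basis sets. For the one, with B3LYP-D3(BJ)/def2-SVP as the reference, M06-2X/6-31G(d)//B3LYP-D3(BJ)/def2-SVP gives a barrier, counted from the separated molecules, that is 8.8 kcal/mol higher, in electronic energy in the gas phase. For the other, with B3LYP-D3(BJ)/def2-SVP as the reference, M06-2X/6-311+G(d,p)//B3LYP-D3(BJ)/def2-SVP gives a barrier, counted from the separated molecules, that is 10.2 kcal/mol higher, in electronic energy in the gas phase. The third functional comes last, and here with B3LYP-D3(BJ)/def2-SVP as the reference, ωB97M-V/def2-TZVP//B3LYP-D3(BJ)/def2-SVP gives a barrier, counted from the separated molecules, that is 11.0 kcal/mol higher, in electronic energy in the gas phase.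

Now the barriers themselves, in the same order of levels. The reference is a 21.8 kcal/mol barrier in electronic energy above the separated molecules at B3LYP-D3(BJ)/def2-SVP in the gas phase. Beside it stands a 25.8 kcal/mol barrier in electronic energy above the separated molecules at B3LYP-D3(BJ)/def2-TZVP//B3LYP-D3(BJ)/def2-SVP in the gas phase. Then comes a 30.6 kcal/mol barrier in electronic energy above the separated molecules at M06-2X/6-31G(d)//B3LYP-D3(BJ)/def2-SVP in the gas phase. Next comes a 32.0 kcal/mol barrier in electronic energy above the separated molecules at M06-2X/6-311+G(d,p)//B3LYP-D3(BJ)/def2-SVP in the gas phase. The row closes with a 32.8 kcal/mol barrier in electronic energy above the separated molecules at ωB97M-V/def2-TZVP//B3LYP-D3(BJ)/def2-SVP in the gas phase.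

Now the reaction energies, taken in that order again. The reference here is a -52.1 kcal/mol reaction energy in electronic energy between the separate, relaxed molecules of the two sides at B3LYP-D3(BJ)/def2-SVP in the gas phase. Beside it stands a -50.5 kcal/mol reaction energy in electronic energy between the separate, relaxed molecules of the two sides at B3LYP-D3(BJ)/def2-TZVP//B3LYP-D3(BJ)/def2-SVP in the gas phase. Then comes a -49.4 kcal/mol reaction energy in electronic energy between the separate, relaxed molecules of the two sides at M06-2X/6-31G(d)//B3LYP-D3(BJ)/def2-SVP in the gas phase. Next comes a -46.1 kcal/mol reaction energy in electronic energy between the separate, relaxed molecules of the two sides at M06-2X/6-311+G(d,p)//B3LYP-D3(BJ)/def2-SVP in the gas phase. This row closes with a -47.6 kcal/mol reaction energy in electronic energy between the separate, relaxed molecules of the two sides at ωB97M-V/def2-TZVP//B3LYP-D3(BJ)/def2-SVP in the gas phase.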